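`O=[N+]([O-])c1cccc([CH:4]=[O+:9][BH3-:5])c1`

On the left of the reaction, the carbon C4 carries one hydrogen and a benzene ring, and that ring bears a nitro group meta to C4; the oxygen O9 on C4 carries the boron B5, which holds H5 and two other hydrogens. The reaction as drawn is `O=[N+]([O-])c1cccc([CH:4]=[O+:9][BH3-:5])c1>>O=[N+]([O-])c1cccc([CH2:4][O:9][BH2:5])c1`. As drawn, from left to right, this step is a hydride shift from boron to carbon in the Lewis adduct of a borane and a carbonyl compound.

The left-hand species is thus an aldehyde, with the nitro-substituted ring on its carbonyl carbon C4 and a borane unit bound through B5 to its carbonyl oxygen O9. C4 and O9 are joined by a double bond. The drawing places a positive formal charge on O9 and a negative formal charge on B5, so both of these reacting atoms are charged as drawn. The nitro group has its own pair of formal charges, on its nitrogen and on one of its oxygens, and these are the same on both sides of the arrow. The atoms C4, O9, B5 and H5 make up a chain of four atoms, with the ring attached at the C4 end and H5 at the boron end. The two ends of that chain are the atoms of the new bond.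

One bond forms, H5-C4, and one bond breaks, B5-H5. C4-O9 drops to a single bond. The line between B5 and O9 is single on both sides as drawn. In the product, C4 bears two hydrogens, the ring and O9, and B5 bears two hydrogens and O9, with neither O9 nor B5 charged as drawn.

Both barriers count from the reactant at its lowest located minimum, at B3LYP-D3(BJ)/def2-SVP in the gas phase, with geometries and harmonic frequencies of that level; in this class one molecule passes through the saddle point. The energy that vibrations keep at absolute zero, the zero-point energy, differs between starting point and saddle point: that difference is added. In electronic energy 15.3 kcal/mol, with zero-point energy 14.3 kcal/mol: this reaction's correction comes to -1.0 kcal/mol. Over 177 counted reactions of the class: a median of -0.9 kcal/mol, -1.2 kcal/mol to -0.7 kcal/mol for four in five. A margin of 0.3 kcal/mol around the electronic barrier less 0.9 kcal/mol took in at least four in five of these reactions: keep it for a further reaction. Here: 15.3 kcal/mol less 0.9 kcal/mol leaves 14.4 kcal/mol, against 14.3 kcal/mol computed: 0.1 kcal/mol apart, inside the margin.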